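Note to self on this one: the forecaster had the structures, the list of bonds that change, the level, the medium and the questions, and it had no number from the calculation. Everything it could reason from sits in the drawing, so start there. The step as drawn is `[CH:9]#[N+:4][NH-:7].FC(F)(F)C[C:3]#[CH:8]>>FC(F)(F)C[c:3]1[nH:7][n:4][cH:9][cH:8]1`. The step drawn here, read from left to right, is a 1,3-dipolar cycloaddition of a nitrile imine to an alkyne. Partner A is `[CH:9]#[N+:4][NH-:7]`, which bears N4, N7 and C9, and partner B is `[CH:8]#[C:3]CC(F)(F)F`, which bears C3 and C8.

Reading the drawing: in partner A, C9 and N4 are joined by a triple bond and N4 is singly bonded to N7. N4 carries a positive formal charge, and N7 carries a negative one along with its hydrogen. In partner B, C8 and C3 are joined by a triple bond. C8 is the terminal carbon with its hydrogen, and C3 bears the trifluoroethyl group. Two bonds form, C9-C8 and N7-C3, and they close a ring of five atoms: C3, N7, N4, C9 and C8. On the right side of the arrow N7 keeps its hydrogen and C3 keeps the trifluoroethyl group, so that group ends up on the ring carbon next to N7.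

From this drawing the forecaster reasoned that the step should be strongly exothermic, with two pi bonds going over into two sigma bonds and a new ring closing. It concluded that the saddle point should sit early on the path, with both forming bonds long. The forecaster judged that the filled orbital of partner A would pair mainly with the empty orbital of partner B. It expected the trifluoroethyl group to pull that empty orbital down and to trim the barrier a little. The forecaster reasoned that C9 should be the more nucleophilic end of partner A. It expected the open terminal carbon C8 to take that end readily. It also expected the trifluoroethyl group on C3 to resist close approach at N7-C3. The forecaster concluded that C9-C8 should be the shorter of the two forming bonds at the saddle point. It guessed one value for the barrier and one for each forming length.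

On to the calculation. Before any energy: energies are given in electronic energy at M06-2X/def2-TZVP//B3LYP-D3(BJ)/def2-SVP in the gas phase and a barrier is counted from the separated molecules, unless something else is named. How high is the barrier? The calculation gives a 4.1 kcal/mol barrier at B3LYP-D3(BJ)/def2-SVP in the gas phase, in electronic energy, above the separated molecules. Next to it stands a 9.0 kcal/mol barrier at M06-2X/def2-TZVP//B3LYP-D3(BJ)/def2-SVP in the gas phase, in electronic energy, above the separated molecules. The blind forecast of 9.5 kcal/mol for the barrier in electronic energy above the separated molecules at M06-2X/def2-TZVP//B3LYP-D3(BJ)/def2-SVP in the gas phase lies 0.5 kcal/mol over the calculated value and counts as a hit. For the whole step, the energy change comes out as a -109.6 kcal/mol reaction energy at M06-2X/def2-TZVP//B3LYP-D3(BJ)/def2-SVP in the gas phase, in electronic energy, between the separate, relaxed molecules of the two sides.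

Now the geometry of the saddle point, one forming bond at a time. The optimised structure has C9-C8 measuring 2.34 Å at the transition state. The forecast of 2.20 Å for C9-C8 is 0.14 Å shorter than the calculated value and counts as a hit. At the other ring closure, the same structure has N7-C3 measuring 2.41 Å. The forecast of 2.45 Å for N7-C3 is 0.04 Å longer than the calculated value and counts as a hit. For scale, the path ends with C9-C8 measuring 1.42 Å at the product end of the path and N7-C3 measuring 1.36 Å.

What does it cost to reach that geometry? Partner A needs 10.1 kcal/mol of electronic energy to distort partner A into its transition-state shape at B3LYP-D3(BJ)/def2-SVP in the gas phase. Partner B needs 6.4 kcal/mol of electronic energy to distort partner B into its transition-state shape at B3LYP-D3(BJ)/def2-SVP in the gas phase. Against those two costs stands an electronic interaction energy of -12.3 kcal/mol between the two distorted partners at the transition state at B3LYP-D3(BJ)/def2-SVP in the gas phase.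

Then the orbitals of the separate partners. Partner A has the HOMO of partner A at -6.5 eV at B3LYP-D3(BJ)/def2-SVP and the LUMO of partner A at -0.7 eV at B3LYP-D3(BJ)/def2-SVP. Partner B has the HOMO of partner B at -7.9 eV at B3LYP-D3(BJ)/def2-SVP and the LUMO of partner B at 0.5 eV at B3LYP-D3(BJ)/def2-SVP. The two possible pairings come to a gap of 7.0 eV from the HOMO of partner A to the LUMO of partner B at B3LYP-D3(BJ)/def2-SVP and a gap of 7.2 eV from the HOMO of partner B to the LUMO of partner A at B3LYP-D3(BJ)/def2-SVP.

For the electronic side of the saddle point, one definition is needed: by bond order is meant the Wiberg bond order in the IAO basis, by charge the IAO charge, at B3LYP-D3(BJ)/def2-SVP. Between the partners, partner A has given up 0.05 e of charge at the transition state, and partner B has taken up 0.05 e of charge at the transition state. The forming bonds carry a bond order of 0.24 for C9-C8 at the transition state and a bond order of 0.19 for N7-C3. The bonds already present in the partners carry a bond order of 1.50 for N4-N7, a bond order of 2.15 for C9-N4 and a bond order of 2.64 for C8-C3.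

As for the profile, the path runs in one stage. How far have the forming bonds come at the saddle point? C9-C8 stands at 18% of its change in bond order at the transition state, and N7-C3 stands at 15% of its change in bond order. On average the two forming bonds stand at 16% of their change in bond order. At the transition state, C9-C8 and N7-C3 are about equally far along, with a synchronicity of 0.93 at the transition state. The blind forecast that the transition state would be early holds: this is an early transition state.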